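Student: How high is the barrier for pushing carbon monoxide out of `C=C(C(=O)NO)C(C)C` in a single step, and what does the saddle point look like?

Tutor: Let me begin with what a forecaster thought on seeing only the drawn structures. The forecaster pictured a shift of the nitrogen from the carbonyl carbon onto the neighbouring vinyl carbon, with the three reacting atoms set in a triangle. The forecaster reasoned that such a step should be very costly. It reasoned that the vinyl carbon would offer no empty orbital to receive the nitrogen. It thought that the carbonyl carbon would be a poor leaving fragment until it had largely become carbon monoxide, and that the conjugation of the amide would have to be given up. The forecaster judged that the hydroxyl group on nitrogen and the isopropyl group would help only mildly. It also expected the loss of conjugation between alkene and carbonyl to add to the price of breaking the carbon-carbon bond. The forecaster assumed that the products would lie well above the reactant, since a strong carbon-carbon bond and the amide conjugation would be traded for carbon monoxide. The forecaster concluded that the transition state should look like the products. It expected both bonds to the carbonyl carbon to be strongly stretched there.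

Now the structures themselves. The whole step, with labels, is `C=[C:3](C(C)C)[C:5](=[O:1])[NH:6]O>>[O+:1]#[C-:5].C=[C:3](C(C)C)[NH:6]O`. In the reactant, C5 carries O1 and is bonded to both C3 and N6. In the products, C5 and O1 make up `[C-:5]#[O+:1]`, and N6 sits directly on C3 in `C=[C:3]([NH:6]O)C(C)C`. Between the two pictures N6-C3 forms, C5-C3 breaks and N6-C5 breaks. The three atoms C3, C5 and N6 form a ring of three atoms at the saddle point.

What are the distances in that triangle? The calculation gives 1.75 Å for N6-C3 and 1.78 Å for C5-C3 and 1.52 Å for N6-C5 at the transition state. To ask how much bonding goes with those lengths we need a definition: by bond order is meant the Wiberg bond order in the IAO basis, by charge the IAO charge, at B3LYP-D3(BJ)/def2-SVP on the data set's geometries. With that in hand, the calculation finds an N6-C3 bond order of 0.57 at the transition state, and for the two bonds to the carbonyl carbon, the bond order of C5-C3 at the transition state, 0.56, is smaller than that of N6-C5, 0.90. On how far each has changed: N6-C3 has made 52% of its change in bond order at the transition state, C5-C3 has made 42% of its change in bond order, and N6-C5 has made 27% of its change in bond order. As an average over the triangle, the three forming and breaking bonds have made 40% of their change in bond order on average. The carbonyl itself shows a C5-O1 bond order of 1.79.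

Next the energies, and a word on convention: energies are given in electronic energy at B3LYP-D3/TZVP in the gas phase, unless something else is named, and a barrier is counted from the reactant as the data set optimised it on its own. The saddle point and the energies, at B3LYP-D3/TZVP, come from the RGD1 data set, which assigned the saddle point to this reaction with a trained classifier and reports no path followed from it at a DFT level; ours, on the data set's geometries, are the bond orders and charges, at B3LYP-D3(BJ)/def2-SVP. For the climb from the hydroxamic acid the calculation gives a barrier in electronic energy at B3LYP-D3/TZVP in the gas phase (above the reactant as the data set optimised it on its own) that comes to 87.6 kcal/mol. For the balance between the two sides it gives a reaction energy of 19.8 kcal/mol in electronic energy at B3LYP-D3/TZVP in the gas phase (between the molecules of the two sides, each as the data set optimised it on its own). Seen from the other direction, with carbon monoxide inserted again, there is a reverse barrier of 67.8 kcal/mol in electronic energy at B3LYP-D3/TZVP in the gas phase (above the separate products, each as the data set optimised it on its own).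

That leaves the comparison you asked about, item by item. On the height of the barrier: the blind forecast of 68.0 kcal/mol for the barrier in electronic energy at B3LYP-D3/TZVP in the gas phase (above the reactant as the data set optimised it on its own) lies 19.6 kcal/mol under the calculated value. On the carbon-carbon bond of the triangle: the blind forecast of 2.10 Å for C5-C3 at the transition state is 0.32 Å longer than the calculated value. On the bond from nitrogen to the carbonyl carbon: the forecast of 1.85 Å for N6-C5 is 0.33 Å longer than the calculated value. On the place of the saddle point between the two sides: the blind forecast that the transition state would be late does not hold: the saddle point is early.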